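Two reactions share one partner, `[CH2:9]=[C:8](Br)C=O`, whose C8 carries a bromine and a formyl group while C9 is a bare methylene end. Its other partner is a five-membered ring holding a diene, `C[C:7]1=[CH:6][CH:1]=[CH:5]C1` in the methyl member and `Cl[C:7]1=[CH:6][CH:1]=[CH:5]C1` in the chloro member. The ring is the same in both, and only the group on C7 differs. C7 is an atom that gains a bond: C7-C8 forms at one end of the diene and C5-C9 forms at the other. The reacting atoms make a ring of six atoms at the transition state, which in both members is endo, with the formyl group s-cis to the C8-C9 double bond.

What should a swap on that atom do? The forecaster reasoned that the barrier would hang mainly on how well the diene passes electrons to the bromine- and formyl-bearing partner. It expected a methyl group to act as a clean donor and make the diene richer in electrons. A chloro group would donate weakly through its lone pair and withdraw strongly through the bond, leaving the diene slightly poorer. The forecaster expected the methyl member to have the lower barrier and put a figure on the gap.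

What follows is electronic energy at ωB97M-V/def2-TZVP on geometries from B3LYP-D3(BJ)/def2-SVP in the gas phase wherever nothing else is named, with each barrier counted from the separated molecules. The blind forecast that the methyl member would have the lower barrier holds: the barrier in electronic energy above the separated molecules at ωB97M-V/def2-TZVP//B3LYP-D3(BJ)/def2-SVP in the gas phase for the methyl member, 8.7 kcal/mol, is lower than that for the chloro member, 10.7 kcal/mol. On the size of the gap, the blind forecast of 1.5 kcal/mol for the gap by which the methyl member would lie below the other, both barriers taken in electronic energy above the separated molecules at ωB97M-V/def2-TZVP//B3LYP-D3(BJ)/def2-SVP in the gas phase, came out 0.5 kcal/mol too small, which counts as a hit.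

What does the swap on C7 do, from one member to the other? The barrier in electronic energy above the separated molecules at ωB97M-V/def2-TZVP//B3LYP-D3(BJ)/def2-SVP in the gas phase of the chloro member lies 2.0 kcal/mol above that of the methyl member.

Next come the two saddle points, one bond at a time. The group stands on C7. The bond to ask about then is C7-C8, the one that joins the two substituted carbons. The optimised structures settle its length: C7-C8 at the transition state of the chloro member, 2.85 Å, is shorter than that bond at the transition state of the methyl member, 2.92 Å.

How does the other forming bond stand? C5-C9 joins a ring carbon with no substituent to the bare methylene end. The bond orders are of Wiberg's kind, in the IAO basis, at B3LYP-D3(BJ)/def2-SVP. The two members are about the same in the C5-C9 distance, the mean share of their change in bond order that the two forming bonds have made and the synchronicity, all at the transition state.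

Within each member, how do the two forming bonds stand against each other? The methyl member shows 2.92 Å for C7-C8 and 2.00 Å for C5-C9 at the transition state of the methyl member. At the transition state of the methyl member, C7-C8 is less advanced than C5-C9. The chloro member shows 2.85 Å for C7-C8 and 2.00 Å for C5-C9 at the transition state of the chloro member. At the transition state of the chloro member, C5-C9 is further along than C7-C8.

Where on the path do these saddle points sit? The transition state is early in both members. And where does the step end, with both new bonds in place? The reaction energy in electronic energy between the separate, relaxed molecules of the two sides at ωB97M-V/def2-TZVP//B3LYP-D3(BJ)/def2-SVP in the gas phase for the methyl member, -31.2 kcal/mol, and that for the chloro member, -30.9 kcal/mol, are about the same.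

Does the C7-C8 distance at the transition state go along with the barrier here?

In this pair the lower barrier in electronic energy above the separated molecules at ωB97M-V/def2-TZVP//B3LYP-D3(BJ)/def2-SVP in the gas phase goes with the longer C7-C8 distance at the transition state.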